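Of the two orientations in which the nitrile sulfide `Fc1ccccc1[C:1]#[N+:7][S-:8]` can add across the vinyl group of `c1csc([CH:5]=[CH2:4])n1`, which has the lower barrier, and by how much?

Start from the structures as drawn. On the nitrile sulfide the ortho-fluorophenyl ring sits on C1, which is triply bonded to N7. N7 carries a formal positive charge and is bonded to S8, the terminal atom, which carries a formal negative charge and no substituent. In the vinyl compound C4 is a bare methylene end. C5, joined to it by a double bond, bears one hydrogen and the thiazole ring, attached through the ring carbon that lies between sulfur and nitrogen.

Each end of the dipole can meet either end of the double bond, so two orientations are open. One orientation is `Fc1ccccc1[C:1]#[N+:7][S-:8].c1csc([CH:5]=[CH2:4])n1>>Fc1ccccc1[C:1]1=[N:7][S:8][C@H:5](c2nccs2)[CH2:4]1`. Here C1-C4 forms and S8-C5 forms, and the substituted carbon ends up on sulfur. The other orientation is `Fc1ccccc1[C:1]#[N+:7][S-:8].c1csc([CH:5]=[CH2:4])n1>>Fc1ccccc1[C:1]1=[N:7][S:8][CH2:4][C@H:5]1c1nccs1`. Here C1-C5 forms and S8-C4 forms, and the substituted carbon ends up on the carbon that bears the fluorophenyl ring. Each product holds a five-membered ring of one sulfur, one nitrogen and three carbons. On both paths C4-C5 drops to a single bond and C1-N7 drops to a double bond.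

The forecaster reasoned that the ortho-fluorophenyl ring would encumber C1. It reasoned that C1 should therefore bind the bare methylene carbon C4 and that the long bonds of the unsubstituted sulfur should reach the substituted carbon C5. The forecaster assumed that the bond from C1 would run ahead of the bond from sulfur. It reasoned that the lagging end of the double bond would carry partial radical character and that C5 should suit this best, next to the thiazole ring. The opposite orientation would set the carbon bearing the fluorophenyl ring against the carbon bearing the thiazole ring, and it would leave that conjugation unused. The forecaster expected that the substituted carbon at sulfur path would have the lower barrier and that the two effects would open a gap in its favour.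

What follows is electronic energy at ωB97M-V/def2-TZVP on geometries from B3LYP-D3(BJ)/def2-SVP in the gas phase wherever nothing else is named, with each barrier counted from the separated molecules. The blind forecast that the substituted carbon at sulfur path would have the lower barrier does not hold: the barrier in electronic energy above the separated molecules at ωB97M-V/def2-TZVP//B3LYP-D3(BJ)/def2-SVP in the gas phase on the substituted carbon at sulfur path, 7.7 kcal/mol, is higher than that on the substituted carbon at carbon path, 4.3 kcal/mol. Turning to the size of the difference, the blind forecast of 2.0 kcal/mol for the gap by which the substituted carbon at sulfur path would lie below the other, both barriers taken in electronic energy above the separated molecules at ωB97M-V/def2-TZVP//B3LYP-D3(BJ)/def2-SVP in the gas phase, came out 5.4 kcal/mol too large.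

What do the two transition states look like? Bond orders are Wiberg bond orders in the IAO basis, at B3LYP-D3(BJ)/def2-SVP. Take the structure that joins C1 to C4. The optimised structure has lengths of 2.22 Å for C1-C4 and 2.85 Å for S8-C5 at the transition state of the substituted carbon at sulfur path. In bond order, C1-C4 has covered 31% of the way to its product bond order, and S8-C5 has covered 22% of the way to its product bond order.

The other orientation joins C1 to C5 and S8 to C4. Its saddle point shows lengths of 2.27 Å for C1-C5 and 2.53 Å for S8-C4 at the transition state of the substituted carbon at carbon path. By bond order, C1-C5 has covered 28% of the way to its product bond order, and S8-C4 has covered 36% of the way to its product bond order. On that measure, the forecaster's assumption that the bond from C1 would run ahead does not hold on this path, though it does on the other. The transition state is early in both paths.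

With both saddle points described, the answer to the question can be stated. The substituted carbon at carbon path is favoured over the substituted carbon at sulfur path, of the paths computed. For the gap between the two, the barrier in electronic energy above the separated molecules at ωB97M-V/def2-TZVP//B3LYP-D3(BJ)/def2-SVP in the gas phase of the substituted carbon at carbon path lies 3.4 kcal/mol below that of the substituted carbon at sulfur path.

The two ring products come next. The reaction energy in electronic energy between the separate, relaxed molecules of the two sides at ωB97M-V/def2-TZVP//B3LYP-D3(BJ)/def2-SVP in the gas phase on the substituted carbon at sulfur path, -51.1 kcal/mol, and that on the substituted carbon at carbon path, -50.6 kcal/mol, are about the same.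

The last comparison takes the barriers at the level of the geometries. The barrier in electronic energy above the separated molecules at B3LYP-D3(BJ)/def2-SVP in the gas phase on the substituted carbon at carbon path, 0.5 kcal/mol, is lower than that on the substituted carbon at sulfur path, 2.5 kcal/mol.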